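`C[C:2](=[CH:7][CH-:3][N+:10](c1ccc(Cl)cc1)=[CH2:4])[CH3:1]`

C1 is a methyl carbon that bears H1 and is bonded to C2. C2 also bears a further methyl group and is double-bonded to C7. C7 is joined to C3, which carries the formal negative charge, and C3 is bonded to N10, the formally positive nitrogen. N10 holds a para-chlorophenyl group and is double-bonded to the methylene carbon C4. The chain from C1 to C4 thus runs through C2, C7, C3 and N10.

The reaction as drawn is `C[C:2](=[CH:7][CH-:3][N+:10](c1ccc(Cl)cc1)=[CH2:4])[CH3:1]>>C[C:2](/[CH:7]=[CH:3]\[N:10](c1ccc(Cl)cc1)[CH3:4])=[CH2:1]`.

As drawn, from left to right, this step is a [1,6] shift of hydrogen from a methyl group, cis to the dipole on the far carbon of the vinyl group, to the methylene end of a vinyl azomethine ylide, giving an N-methyl-1-aminodiene.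

Reading the two structures side by side, H1-C4 forms and H1-C1 breaks. In the same step, C1-C2 rises to a double bond, C7-C3 rises to a double bond, C2-C7 drops to a single bond and N10-C4 drops to a single bond.

Three questions are open. What separates H1 from its two carbons at the saddle point, how far has each bond come there, and what happens to the charge on H1 in transit?

The optimised reactant has an H1-C1 distance of 1.12 Å at the reactant end of the path. The saddle point has 1.55 Å for H1-C4 and 1.26 Å for H1-C1 at the transition state, and the product has an H1-C4 distance of 1.10 Å at the product end of the path.

By bond order is meant the Wiberg bond order in the IAO basis, by charge the IAO charge, at B3LYP-D3(BJ)/def2-SVP. The two bonds to H1 carry a bond order of 0.32 for H1-C4 at the transition state and a bond order of 0.61 for H1-C1. In terms of progress, H1-C4 has made 30% of its change in bond order, and H1-C1 has made 31% of its change in bond order. Is either bond ahead of the other? At the transition state, H1-C1 and H1-C4 are about equally far along, with a synchronicity of 0.97 at the transition state.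

The hydrogen itself has 0.13 e on H1 at the reactant end of the path and 0.14 e on H1 at the transition state in the calculation.

What of the remaining framework? Along the chain, the saddle point shows a bond order of 1.25 for C1-C2 and a bond order of 1.40 for C7-C3. The same chain also has a bond order of 1.46 for C2-C7 and a bond order of 1.20 for N10-C4.

Where does this structure lie between the two ends? The saddle point is early, and the path runs in one stage.

How high is the barrier, and where does the step end? For the energies, here the level is ωB97M-V/def2-TZVP//B3LYP-D3(BJ)/def2-SVP in the gas phase, energies are told in free energy (harmonic, 1 atm) and a barrier is measured from the minimum at the reactant end of the path, save where something else is named. The calculation gives a barrier of 4.7 kcal/mol at ωB97M-V/def2-TZVP//B3LYP-D3(BJ)/def2-SVP in the gas phase, in free energy (harmonic, 1 atm), above the minimum at the reactant end of the path. The step ends with a -29.6 kcal/mol reaction energy at ωB97M-V/def2-TZVP//B3LYP-D3(BJ)/def2-SVP in the gas phase, in free energy (harmonic, 1 atm), between the minima at the two ends of the path.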